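A: At the reactant end of the path stands `CCO[C@@H:4](C)[C:1](=O)[N:8]=[N+:2]=[N-:6]`, every bond as drawn.

B: Read it off for me. What sits on C4?

A: C4 carries an ethoxy group, a methyl group, one hydrogen and the carbonyl carbon C1. C1 holds the carbonyl oxygen and N8. From N8 the azide chain runs on to N2 and then N6, with a formal positive charge on N2 and a formal negative charge on N6.

B: And the other end of the arrow?

A: Two molecules: `CCO[C@@H:4](C)[N:8]=[C:1]=O`, an isocyanate, and `[N:2]#[N:6]`. In the isocyanate, C4 is bonded to N8, and N8 to C1, which keeps its oxygen. The ethoxy group and the methyl group stay on C4 on both sides of the arrow. The other molecule is N2 and N6 alone.

A: The step drawn here, read from left to right, is a Curtius rearrangement.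

B: So which bonds change?

A: C4-N8 forms, C4-C1 breaks and N8-N2 breaks. C1-N8 rises to a double bond, and N2-N6 rises to a triple bond.

B: Is C1-N8 then a new bond?

A: It stands on both sides of the arrow, single on the left and double on the right, so it counts neither as formed nor as broken. One bond forms and two break.

B: What is open, then?

A: Three things. How high is the barrier? Where on the path does the transition state lie? And do the bonds change together or one after the other?

B: We need terms for the answers.

A: For all that comes, energies are given in electronic energy at B3LYP-D3(BJ)/def2-SVP in the gas phase, unless something else is named, and a barrier is counted from the minimum at the reactant end of the path. For the bonds, by bond order is meant the Wiberg bond order in the IAO basis, by charge the IAO charge.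

B: Then how high?

A: In the calculation the climb comes out as a barrier of 32.2 kcal/mol in electronic energy above the minimum at the reactant end of the path at B3LYP-D3(BJ)/def2-SVP in the gas phase. Beside it stands a barrier of 26.0 kcal/mol in electronic energy above the minimum at the reactant end of the path at ωB97M-V/def2-TZVP//B3LYP-D3(BJ)/def2-SVP in the gas phase.

B: And where on the path is that summit?

A: The transition state lies at 20% of the stretch of the path in which the bonds change. Also, judged by how far the bond changes have come, the transition state is early. The path has a single stage.

B: At that summit, which of the bonds has come further, N8-N2 or C4-C1? And how does N8-N2 compare with C4-N8?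

A: At the transition state, N8-N2 is further along than C4-C1. At the transition state, C4-N8 is less advanced than N8-N2.

B: Go on past the summit, to the midpoint of the stretch. Look at N8, between C4 and N2, and at C4 with its old partner C1. What are the distances there?

A: 50% into the stretch of the path in which the bonds change, the electronic energy at B3LYP-D3(BJ)/def2-SVP in the gas phase stands at 8.4 kcal/mol above the minimum at the reactant end of the path; C4-N8 is 2.06 Å long (bond order 0.39), C4-C1 is 1.92 Å long (0.29), N8-N2 is 2.21 Å long (0.06).

B: Back to the open question: together, or one after the other?

A: Along the path N8-N2 changes before C4-N8, and along the path N8-N2 changes before C4-C1.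

B: Look once more at the atoms around C4. Then take a point close to the end of the stretch.

A: 98% into the stretch of the path in which the bonds change, the electronic energy at B3LYP-D3(BJ)/def2-SVP in the gas phase stands at 34.7 kcal/mol below the minimum at the reactant end of the path; C4-N8 is 1.53 Å long (bond order 0.84), C4-C1 is 2.14 Å long (0.05), N8-N2 is 2.83 Å long (0.01). At 98% of that stretch the path is not yet at its end: the energy there lies 18.0 kcal/mol above the minimum at the product end of the path. The calculation assigns the step a reaction energy in electronic energy between the minima at the two ends of the path at B3LYP-D3(BJ)/def2-SVP in the gas phase that comes to -52.7 kcal/mol. With the geometries unchanged, a better level, ωB97M-V/def2-TZVP, gives this step a reaction energy of -61.3 kcal/mol.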